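At the reactant end of the path stand two ketenes, and the drawn structures are the place to start. The reaction as drawn is `O=[C:5]=[CH:8]Cl.CC(C)[C:2](C)=[C:3]=O>>CC(C)[C@@:2]1(C)[C:5](=O)[C@H:8](Cl)[C:3]1=O`. As drawn, from left to right, this step is a [2+2] cycloaddition of two ketenes to a cyclobutane-1,3-dione.

In the chlorine-bearing ketene, `O=[C:5]=[CH:8]Cl`, C5 carries an oxygen by a double bond and is doubly bonded to C8, which bears the chlorine and one hydrogen. In its partner, `CC(C)[C:2](C)=[C:3]=O`, C3 carries an oxygen by a double bond and is doubly bonded to C2, which bears a methyl group and an isopropyl group. Each molecule brings one carbon that holds oxygen, C5 and C3, and one carbon that holds the substituents, C8 and C2.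

Two bonds form, C8-C3 and C5-C2, and each joins the substituted carbon of one ketene to the oxygen-bearing carbon of the other. C8-C5 drops to a single bond, and C2-C3 drops to a single bond. The chlorine stays on C8, and the methyl and isopropyl groups stay on C2. Both C3 and C5 keep their oxygen atoms, and each carbon-oxygen bond is still drawn double in the product, `CC(C)[C@]1(C)C(=O)[C@@H](Cl)C1=O`. That molecule holds a ring of four carbon atoms in which the two carbonyl groups stand across from each other, as do the carbon with the chlorine and the carbon with the methyl and isopropyl groups.

The drawn structures leave three things open. Where on the path does the transition state lie? How high does the path climb to reach it? And do the two new bonds change together or one after the other?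

What follows is electronic energy at B3LYP-D3(BJ)/def2-SVP in the gas phase wherever nothing else is named, with each barrier counted from the complex of the two partners. For the bonds, the bond orders are of Wiberg's kind, in the IAO basis. There are two distances to read in the molecule, the one between C8 and C3 and the one between C5 and C2, each with its bond order beside it. At 2% of the stretch of the path in which the bonds change the electronic energy at B3LYP-D3(BJ)/def2-SVP in the gas phase is 15.6 kcal/mol above the complex of the two partners, with C8-C3 at 2.36 Å (bond order 0.11), C5-C2 at 3.08 Å (0.01).

The next thing to locate is the saddle point itself. The transition state lies at 19% of the stretch of the path in which the bonds change. Judged by how far the bond changes have come, the transition state is early.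

Its height comes next. The saddle point carries a barrier of 24.4 kcal/mol in electronic energy above the complex of the two partners at B3LYP-D3(BJ)/def2-SVP in the gas phase. Beside it stands a barrier of 28.8 kcal/mol in electronic energy above the complex of the two partners at ωB97M-V/def2-TZVP//B3LYP-D3(BJ)/def2-SVP in the gas phase.

That leaves the two new bonds. Do they change as a single event or as separate events? Along the path the bonds change in one stage. Their sequence is the remaining matter. Along the path C5-C2 lags behind C8-C3. Each change can be located on the same scale. C8-C3 is half changed at 17% of the stretch of the path in which the bonds change, and C5-C2 is half changed at 64% of that stretch. And at the saddle point itself? At the transition state, C5-C2 is less advanced than C8-C3.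

The same two distances and their bond orders are worth reading once more, past the saddle point, where the ring of four carbon atoms can be looked for. At 99% of the stretch of the path in which the bonds change the electronic energy at B3LYP-D3(BJ)/def2-SVP in the gas phase is 4.0 kcal/mol below the complex of the two partners, with C8-C3 at 1.53 Å (bond order 0.93), C5-C2 at 1.70 Å (0.81). The point at 99% of that stretch is not the path's end: its energy stands 24.5 kcal/mol above the minimum at the product end of the path. The path as a whole has a reaction energy in electronic energy between the minima at the two ends of the path at B3LYP-D3(BJ)/def2-SVP in the gas phase that comes to -28.5 kcal/mol.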